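In `CCC[C:6]#[N+:8][N-:7][C:3](OC)=[O:9]>>CCC[c:6]1[n:8][n:7][c:3](OC)[o:9]1`, the bond to be made is C6-O9, which joins the two ends of the stretch running C6, N8, N7, C3, O9, and no bond is broken. The reactant is an open chain that carries two opposite formal charges on neighbouring atoms: N8 is positive and N7 is negative. C6 is triply bonded to N8 and bears a propyl group. N8 is singly bonded to N7, and N7 bears a methoxycarbonyl group, with C3 as its carbonyl carbon and O9 as its carbonyl oxygen. The methoxy oxygen is bonded to C3, beside O9 and N7. In the same step as the closure, C3-O9 drops to a single bond, N7-C3 rises to a double bond, C6-N8 goes from a triple to a double bond, and the formal charges on N7 and N8 disappear. The product is a neutral molecule with one five-membered ring, made up of two carbons, two nitrogens and one oxygen. In it, O9 is bonded to C3 and to C6 alike.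

30 reactions that we have computed ourselves make up a card (a summary in numbers, counted over reactions of one class) of this reaction's class: each is, as drawn, a ring closure of an N-acyl nitrile imine to a 1,3,4-oxadiazole; all of them start from a nitrile imine whose nitrile carbon bears a carbon group and whose end nitrogen bears an acyl group, an alkoxycarbonyl group or a carbonyl group with a group bound through sulfur. Measured from the minimum at the reactant end of the path, every barrier here is an electronic energy at ωB97M-V/def2-TZVP//B3LYP-D3(BJ)/def2-SVP in the gas phase. The barriers on the card centre on a median of 4.9 kcal/mol and, for eight of ten, stay between 4.3 kcal/mol and 5.7 kcal/mol. As an estimate for a member left out, the median of the others has a mean absolute error of 0.6 kcal/mol; for 93% of the members it lies within two kcal/mol. The card's estimate for this reaction, made without it, comes to 4.9 kcal/mol. 7.9 kcal/mol is the barrier from this reaction's own calculation. Among the card's barriers this one lies over the upper end of the span that holds eight of ten. The estimate missed by 3.0 kcal/mol, too low; that is larger than the card's mean error of 0.6 kcal/mol. At the saddle point, C6-O9: between 2.26 Å and 2.33 Å in eight of ten of the card's reactions, 2.32 Å by the card's estimate, 2.24 Å in the calculation.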